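A: How far does the barrier of this step differ from one level of theory to another?

B: Let us start from the step as drawn: `C[N+:9](=[CH2:6])[N-:8]C(=O)C(F)(F)F.COC[CH:3]=[CH2:5]>>COC[C@@H:3]1[CH2:6][N:9](C)[N:8](C(=O)C(F)(F)F)[CH2:5]1`. Two bonds have to form, C6-C3 and N8-C5. No bond breaks as drawn, but C6-N9 drops to a single bond, and C3-C5 drops to a single bond. As drawn, from left to right, this step is a 1,3-dipolar cycloaddition of an azomethine imine to an alkene.

Now read the partners. In the first, C6 is a methylene end doubly bonded to N9, which carries a methyl group and the positive charge; N8 carries the negative charge and the trifluoroacetyl group. In the second, C3 bears the methoxymethyl group and C5 is the methylene end. In the product, C3, C6, N9, N8 and C5 make up a ring of five atoms, and each of those groups stays where it was.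

The saddle point, of endo shape, and the minima on both sides were optimised at B3LYP-D3(BJ)/def2-SVP. Every other level here is a single point on those structures. So what does going to each of those levels do to the barrier? How high is the barrier at each of them? And what becomes of the reaction energy?

Here the level is B3LYP-D3(BJ)/def2-SVP in the gas phase, energies are told in electronic energy and a barrier is measured from the separated molecules, save where something else is named.

The shifts come first. From B3LYP-D3(BJ)/def2-SVP to M06-2X/6-311+G(d,p)//B3LYP-D3(BJ)/def2-SVP the barrier, counted from the separated molecules, rises by 4.5 kcal/mol; both barriers are in electronic energy in the gas phase. The second single point uses the same functional in another basis set: from B3LYP-D3(BJ)/def2-SVP to M06-2X/def2-TZVP//B3LYP-D3(BJ)/def2-SVP the barrier, counted from the separated molecules, rises by 7.2 kcal/mol; both barriers are in electronic energy in the gas phase. A third functional comes next: from B3LYP-D3(BJ)/def2-SVP to ωB97X-D/6-311+G(d,p)//B3LYP-D3(BJ)/def2-SVP the barrier, counted from the separated molecules, rises by 5.2 kcal/mol; both barriers are in electronic energy in the gas phase. The fourth single point closes the set: from B3LYP-D3(BJ)/def2-SVP to PBE0-D3(BJ)/def2-SVP//B3LYP-D3(BJ)/def2-SVP the barrier, counted from the separated molecules, moves by 0.8 kcal/mol: the two values count as about the same; both barriers are in electronic energy in the gas phase.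

The barriers themselves come in the same order, after the one on which the shifts are based. The optimised structures give a 2.1 kcal/mol barrier in electronic energy above the separated molecules at B3LYP-D3(BJ)/def2-SVP in the gas phase. The first single point gives a 6.6 kcal/mol barrier in electronic energy above the separated molecules at M06-2X/6-311+G(d,p)//B3LYP-D3(BJ)/def2-SVP in the gas phase. The second comes to a 9.3 kcal/mol barrier in electronic energy above the separated molecules at M06-2X/def2-TZVP//B3LYP-D3(BJ)/def2-SVP in the gas phase. For the third, the calculation has a 7.3 kcal/mol barrier in electronic energy above the separated molecules at ωB97X-D/6-311+G(d,p)//B3LYP-D3(BJ)/def2-SVP in the gas phase. The fourth comes out with a 1.3 kcal/mol barrier in electronic energy above the separated molecules at PBE0-D3(BJ)/def2-SVP//B3LYP-D3(BJ)/def2-SVP in the gas phase, and beside it stands a 5.9 kcal/mol barrier in electronic energy above the complex of the two partners at PBE0-D3(BJ)/def2-SVP//B3LYP-D3(BJ)/def2-SVP in the gas phase. Keep basis-set superposition in mind: with a double-zeta basis, partners that sit close use each other's basis functions, so the complex and the saddle point both come out a few kcal/mol too low relative to the separated molecules.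

Now the reaction energy, taken in that same order. The optimised structures give a reaction energy of -46.8 kcal/mol in electronic energy between the separate, relaxed molecules of the two sides at B3LYP-D3(BJ)/def2-SVP in the gas phase. The first single point gives a reaction energy of -47.4 kcal/mol in electronic energy between the separate, relaxed molecules of the two sides at M06-2X/6-311+G(d,p)//B3LYP-D3(BJ)/def2-SVP in the gas phase. The second comes to a reaction energy of -44.4 kcal/mol in electronic energy between the separate, relaxed molecules of the two sides at M06-2X/def2-TZVP//B3LYP-D3(BJ)/def2-SVP in the gas phase. For the third, the calculation has a reaction energy of -48.2 kcal/mol in electronic energy between the separate, relaxed molecules of the two sides at ωB97X-D/6-311+G(d,p)//B3LYP-D3(BJ)/def2-SVP in the gas phase. The fourth comes out with a reaction energy of -55.5 kcal/mol in electronic energy between the separate, relaxed molecules of the two sides at PBE0-D3(BJ)/def2-SVP//B3LYP-D3(BJ)/def2-SVP in the gas phase.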